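The bond to be made in `CC(C)O/[C:6]([CH:4]=[CH2:1])=[CH:5]/[C:8](C)=[C:3]=O>>CC(C)O[C:6]1=[CH:4][CH2:1][C:3](=O)[C:8](C)=[CH:5]1` is C3-C1; the drawn double bonds C4-C1, C5-C6 and C3-C8 drop to single bonds, and C6-C4 and C8-C5 rise to double bonds. As drawn, from left to right, this step is a six-electron ring closure of a dienylketene to a cyclohexa-2,4-dienone. The reactant is an open carbon chain that runs from the methylene end C1 through C4, C6, C5 and C8 to the ketene carbon C3. C1 and C4 make up a vinyl group on C6, and C6 also bears an isopropoxy group through its oxygen. C5 bears one hydrogen, and C8 bears a methyl group. C3 bears no hydrogen and carries double bonds to C8 and to the ketene oxygen. As drawn, C4 and C8 stand on the same side of the C5-C6 double bond, with the isopropoxy group on the opposite side. In the product, C3-C1 closes a six-membered carbocycle, in which C3 is a ketone carbon and C1 a ring methylene carbon. On geometries from B3LYP-D3(BJ)/def2-SVP throughout: electronic energies in the gas phase, with barriers from the reactant at its lowest located minimum. The barrier of this step: 16.5 kcal/mol at M06-2X/def2-TZVP; 16.3 kcal/mol at ωB97M-V/def2-TZVP; the move, -0.2 kcal/mol. For that change the class's median is -0.6 kcal/mol over 127 steps computed alike; eight of ten lie between -1.1 kcal/mol and -0.4 kcal/mol; this step lies over the upper end of that span. The barrier at ωB97M-V/def2-TZVP of a next step computed alike is estimated by its barrier at M06-2X/def2-TZVP with the class's median added, give or take 0.5 kcal/mol: in eight of ten cases or more a counted step stayed within the allowance. This step's own barriers, 16.5 kcal/mol at M06-2X/def2-TZVP and 16.3 kcal/mol at ωB97M-V/def2-TZVP, differ by 0.2 kcal/mol; with the median added the sum reads 15.9 kcal/mol and misses by 0.4 kcal/mol: within the allowance; for this one step adding the median widens the miss; that allowance is the span's longer side from the median: a step can lie beyond the end nearer the median and within the allowance. This step belongs to the 127 steps counted.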